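When I look at a step like this, I start with what hangs on each reacting carbon. The reaction as drawn is `CC[C:5]#[N+:7][CH2-:8].CC(=O)O[CH:6]=[CH2:9]>>CC[C:5]1=[N:7][CH2:8][C@@H:6](OC(C)=O)[CH2:9]1`. Take the nitrile ylide `[CH2-:8][N+:7]#[C:5]CC`. One end of it is C5, which carries an ethyl group and is joined to N7. N7 holds the formal positive charge. The other end is C8, a methylene end joined to N7, and it holds the formal negative charge. Now the alkene `[CH2:9]=[CH:6]OC(C)=O`. Its two double-bonded carbons are C6 and C9. C6 carries the oxygen of the acetate group and one hydrogen, and C9 is a methylene end with two hydrogens. Neither of these carbons has a formal charge as drawn. The product `CCC1=NC[C@@H](OC(C)=O)C1` has a five-membered ring with one nitrogen in it and an acetate group on it.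

Reading the labels across the arrow, two bonds form: C5-C9 forms and C8-C6 forms. C9-C6 drops to a single bond, and C5-N7 drops from a triple to a double bond. C5 keeps its ethyl group and C6 keeps its acetate oxygen, and both of these carbons end up in the ring. Each methylene end meets a carbon that bears a substituent: C9 meets C5, and C8 meets C6.

As drawn, from left to right, this step is a 1,3-dipolar cycloaddition of a nitrile ylide to an alkene.

What I want from the calculation is a path, with heights and distances along it. What follows is electronic energy at B3LYP-D3(BJ)/def2-SVP in the gas phase, with each barrier counted from the complex of the two partners, wherever nothing else is named. Bond orders are Wiberg bond orders in the IAO basis and charges are IAO charges.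

The two bonds to watch are C5-C9 and C8-C6. The point at 23% of the stretch of the path in which the bonds change has an electronic energy at B3LYP-D3(BJ)/def2-SVP in the gas phase of 9.5 kcal/mol above the complex of the two partners, with 2.60 Å for C5-C9 (bond order 0.11), 2.77 Å for C8-C6 (0.10).

Where does the transition state lie? The transition state comes at 43% of the stretch of the path in which the bonds change.

How high does the path go there? The calculation gives an 11.5 kcal/mol barrier at B3LYP-D3(BJ)/def2-SVP in the gas phase, in electronic energy, above the complex of the two partners, and next to that a 12.3 kcal/mol barrier at ωB97M-V/def2-TZVP//B3LYP-D3(BJ)/def2-SVP in the gas phase, in electronic energy, above the complex of the two partners.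

How far have the two forming bonds come at that point? The two forming bonds have made 25% of their change in bond order at the transition state, on average: by that measure (under 40% early, over 60% late) it is early; where it lies on the way, in per cent of the stretch, is another measure. The path runs in one stage.

Look again at the distances from C5 to C9 and from C8 to C6. The point at 100% of the stretch of the path in which the bonds change has an electronic energy at B3LYP-D3(BJ)/def2-SVP in the gas phase of 46.7 kcal/mol below the complex of the two partners, with 1.73 Å for C5-C9 (bond order 0.93), 1.64 Å for C8-C6 (0.94). The path goes on beyond the point at 100% of that stretch: the energy there is still 17.8 kcal/mol above the minimum at the product end of the path. For the step as a whole, the calculation gives a -64.5 kcal/mol reaction energy at B3LYP-D3(BJ)/def2-SVP in the gas phase, in electronic energy, between the minima at the two ends of the path. On the same geometries the more reliable ωB97M-V/def2-TZVP gives this step a reaction energy of -73.8 kcal/mol.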